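`[H]/N=[C:2](/C)[NH2:4].C[C:9](N)=[O:7]`

Bonds to make and break, by label: C9-N4, O7-C2, C2-N4, C9-O7, and all four sit in this reaction as drawn: `[H]/N=[C:2](/C)[NH2:4].C[C:9](N)=[O:7]>>[H]/N=[C:2](/C)[O:7][C:9](C)(N)[NH2:4]`. Its class: steps of two public data sets, computed anew, in which bonds between the same elements form, break and change their order in the same pattern.

One molecule is acetamidine. Its C2 carries a methyl group, a double bond to a nitrogen with one hydrogen on it, and N4, an amino nitrogen with two hydrogens. The other molecule is acetamide. Its C9 carries a methyl group, an amino group and O7, which is bound to C9 by a double bond and has no other partner. Both molecules are neutral as drawn, with no formal charge on any of these atoms, and neither contains a ring.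

The reacting atoms are C2 and N4 on the one side, C9 and O7 on the other. N4 leaves C2 and moves over to C9: C2-N4 breaks and C9-N4 forms. O7 stays on C9 and picks up a bond to C2: O7-C2 forms, and C9-O7 drops to a single bond. No hydrogen changes its place in the drawing, N4 has its two hydrogens on both sides of the arrow. The methyl groups, the carbon-nitrogen double bond at C2 and the amino group already on C9 are spectators as drawn. At the saddle point C2, N4, C9 and O7 form a ring of four atoms.

The product is one open-chain molecule, its two halves linked through O7. C2 now bears O7 in place of N4, and C9 is a saturated carbon bearing O7, a methyl group and two amino groups.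

Counted from the separated molecules: electronic energies, gas phase, geometries from B3LYP-D3(BJ)/def2-SVP throughout. 59.6 kcal/mol at B3LYP/def2-SVP, 53.5 kcal/mol at B3LYP-D3(BJ)/def2-SVP: this step's barrier moves by -6.1 kcal/mol between the two. Its class, 121 steps computed alike, has a median of -5.4 kcal/mol for that change, with eight of ten from -7.3 kcal/mol to -4.1 kcal/mol: this step lies inside that span. In eight of ten or more of these steps the class's median, added to the barrier at B3LYP/def2-SVP, gave the barrier at B3LYP-D3(BJ)/def2-SVP to within 1.9 kcal/mol: on a next step of the class computed alike allow for that much. On this step itself 59.6 kcal/mol with the median added gives 54.2 kcal/mol, 0.7 kcal/mol from the 53.5 kcal/mol at B3LYP-D3(BJ)/def2-SVP: within that allowance; taken as it is, the barrier at B3LYP/def2-SVP misses that at B3LYP-D3(BJ)/def2-SVP by 6.1 kcal/mol; this step is one of the 121 steps counted.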